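`O=[N+]([O-])c1ccc(/[CH:9]=[CH:5]/[O:6][CH2:2][C:4]#[CH:7])cc1>>O=[N+]([O-])c1ccc([C@H:9]([CH:7]=[C:4]=[CH2:2])[CH:5]=[O:6])cc1`

`COc1ccc(/[CH:9]=[CH:5]/[O:6][CH2:2][C:4]#[CH:7])cc1>>COc1ccc([C@H:9]([CH:7]=[C:4]=[CH2:2])[CH:5]=[O:6])cc1`

The two reactions drawn here belong to one class: read from left to right, each is a propargyl Claisen-type [3,3]-sigmatropic rearrangement to an allene.

What stays the same comes first. The 4-nitrophenyl member and the 4-methoxyphenyl member each start from a propargyl vinyl ether with an aryl ring on the far carbon of the vinyl unit, and each has the same chain of six atoms: C9, C5, O6, C2, C4, C7, in that order. C9 and C5 are the two alkene carbons, O6 is the ether oxygen, C2 is the methylene next to the alkyne, and C4 and C7 are the alkyne carbons, with C7 the end that carries a hydrogen.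

The bond changes are shared as well. C9-C7 forms and O6-C2 breaks. Around them, C5-O6 and C2-C4 each rise to a double bond, C9-C5 drops to a single bond, and C4-C7 goes from a triple to a double bond. At the transition state the reacting atoms form a ring of six atoms.

Now the one change. C9 carries a 4-nitrophenyl ring in the 4-nitrophenyl member and a 4-methoxyphenyl ring in the 4-methoxyphenyl member. C9 is an atom that gains a bond, and the aryl ring is attached straight to it. The nitro or methoxy group itself stands on the ring carbon opposite the one bonded to C9, further off from the reacting atoms.

Each product is an aldehyde at C5 and O6 with an allene along C7, C4 and C2, ending in a methylene at C2. C9 is a stereocentre bearing hydrogen, the aryl ring, C5 and C7.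

Both levels use one set of geometries, optimised at B3LYP-D3(BJ)/def2-SVP; no lower barrier is named where the two lie within 1.0 kcal/mol; either member's barrier starts from the reactant at its lowest located minimum; the barriers are given in electronic energy, in the gas phase.

The barriers at B3LYP/def2-SVP are 30.9 kcal/mol for the 4-nitrophenyl member and 29.6 kcal/mol for the 4-methoxyphenyl member; between the two lies a gap of 1.3 kcal/mol, the 4-methoxyphenyl member being the lower.

At B3LYP-D3(BJ)/def2-SVP one finds a barrier of 27.6 kcal/mol for the 4-nitrophenyl member and of 26.2 kcal/mol for the 4-methoxyphenyl member, a gap of 1.4 kcal/mol with the 4-methoxyphenyl member as the lower.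

The 4-nitrophenyl member's barrier moves by -3.3 kcal/mol from B3LYP/def2-SVP to B3LYP-D3(BJ)/def2-SVP, the 4-methoxyphenyl member's by -3.4 kcal/mol; the 4-methoxyphenyl member's barrier less the 4-nitrophenyl member's makes a gap of -1.3 kcal/mol before the change and of -1.4 kcal/mol after, a move of 0.1 kcal/mol.

Across 79 counted pairs of 54 reactions in this class, the median size of a barrier's move is 2.8 kcal/mol, that of a gap's move 0.6 kcal/mol; 0.9 kcal/mol or less is the move of eight gaps in ten; the order that is called at B3LYP/def2-SVP, in 65 pairs, stands at B3LYP-D3(BJ)/def2-SVP in 59, is turned round in none and is too close to call in 6; this pair is one of those counted.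

Where a further pair of the class comes in, the gap at B3LYP-D3(BJ)/def2-SVP is estimated as the gap at B3LYP/def2-SVP, plus or minus 0.9 kcal/mol in eight cases of ten; the barriers themselves move at least twice as far: 2.8 kcal/mol in the median against 0.6 kcal/mol; what is counted is what the change of level does to a pair's gap, not the error of either level.

Here the gap moves by 0.1 kcal/mol, which is within the allowance of 0.9 kcal/mol; and the order stands: the lower barrier is the 4-methoxyphenyl member's at B3LYP/def2-SVP and at B3LYP-D3(BJ)/def2-SVP.

How often such an estimate holds was counted on some computed cases of the class; for further cases it may hold less often.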